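How high is the barrier when two ring systems must pass each other? Start from the drawings, not from the energies. Here is case A, `O(C)c1[c:9]([c:2](-[c:4]2[n:5]c3n([c:8]2/[CH:3]=C2/C(=O)Nc4ccccc24)cc(C)s3)[cH:6]c(OC)c1OC)[Br:1]`, and here is case B, `O=c1[n:10]([CH3:18])[c:12]([c:15](c2c1ccc(C)c2)Br)-[c:13]1[c:14]([CH:11]=C)ccc[cH:16]1`. The step, each time, is the passage of two linked aromatic rings through one plane. In each molecule a single bond joins a benzene ring to a ring holding nitrogen, and a bromine sits on one neighbour of the axis. OrbMol v2 (a neural network potential) gave geometries and energies. Now look for the difference at the axis. In case A the benzene ring carries the bromine among its methoxy groups, and its partner is a five-membered ring fused to a sulfur ring. In case B the partner is a six-membered lactam ring, and the bromine sits on that ring, while the benzene ring carries a vinyl group.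

What guards the first axis? Around C4-C2 of case A, C8 bears an alkene or imine carbon, N5 is bare, C9 bears a bromine and C6 bears a hydrogen. That alkene carbon ties C8 to an oxindole ring and carries H3, while H6 sits on C6. At the saddle point C8 of case A faces C6 and N5 faces C9. On the edge where C8 of case A faces C6, the closest contact at the transition state is H3···H6 at 1.94 Å. Where N5 of case A passes C9, N5···Br1 closes to 3.00 Å at the saddle. The twist about C4-C2 of case A reads 7° at the saddle point, against about 55° in the form it leaves and about 50° in the form it reaches. The torsion angle C8-C4-C2-C9 of case A is -171° at the saddle point. C4-C2 of case A goes from 1.47 Å in the form it leaves to 1.48 Å at the transition state and to 1.47 Å in the form it reaches. The angle N5-C4-C2 of case A is 121° in the form it leaves, 122° at the saddle and 123° in the form it reaches. Turn now to the energies. Counting starts at the starting minimum, with gas-phase electronic energy. The path crosses a saddle point 7.2 kcal/mol above the start for case A. One starting conformer of each molecule was followed. The end of case A lies 1.4 kcal/mol above the start, which leaves a return barrier of case A of 5.8 kcal/mol. The potential was built to copy ωB97M-V/def2-TZVPD.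

What guards the second axis? Of the four atoms beside the axis of case B, C14 bears an alkene or imine carbon, C16 bears a hydrogen, C15 bears a bromine and N10 bears a methyl group. Here C11 is the inner carbon of the vinyl group and carries H11, while H18 belongs to the methyl group on N10. Going through the plane brings C14 of case B past N10 and C16 past C15. Where C14 of case B passes N10, H11···H18 closes to 2.40 Å in the transition structure. The twist about C13-C12 of case B reads 17° in the transition state, against about 80° in the form it leaves and about 75° in the form it reaches. C11-C14 of case B turns as well on the way. On this route you climb to a saddle point 34.7 kcal/mol above the start for case B. Each molecule has one computed transition state here, and others may exist. The end of case B lies at 0.8 kcal/mol against the start, which counts as level.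

Which molecule asks for the steeper climb? Case B has the higher barrier, 27.5 kcal/mol above that of case A. Keep the whole of each drawing in view as you read that gap. The molecules differ in more than the groups next to the axis.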